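What has to happen to the bonds in `C(N(c1ccc(c([c:4]1)OC)O)C(N1[C@@H](c2cc(OC)c(cc2)O)CC(c2cc3ccccc3o2)=N1)=O)[CH:9]=[CH2:6]>>O=C(N1N=C(C[C@@H]1c1cc(OC)c(O)cc1)c1cc2ccccc2o1)N1c2ccc(O)c(OC)[c:4]2[CH2:6][CH:9]C1`?

Start with the labels. C6-C4 forms. C6-C9 falls to a single bond. No bond is drawn as breaking.

Now look at what sits around these atoms. In the reactant, C4 is a carbon of the aromatic ring, drawn as the radical centre. It has a neighbour on each side: one ring carbon bears a methoxy group, and the other bears the nitrogen that carries the allyl group. C6 is the terminal methylene of that allyl group. C9 is its inner carbon, joined through a further methylene group to the same nitrogen. The new ring runs through C4, C6, C9, that methylene group, the nitrogen and the ring carbon bearing the nitrogen. In the product, C9 is drawn as the radical centre.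

In kind, the step is a closure of a six-membered ring by an aryl radical onto an allyl group.

Two questions come out of these drawings. How close are C6 and C4 at the saddle point? And how long is C6-C9 in that same structure?

The calculation places C6-C4 at 2.30 Å in the transition state, with a C6-C9 distance of 1.35 Å at the saddle point. For comparison, the double bond of the reactant has C6-C9 at 1.32 Å in the path's first minimum. Beside these stand C6-C4 at 1.51 Å at the product end and C6-C9 at 1.49 Å at the path's end.

Next come the energies. For these, energies are gas-phase electronic energy, measured from the minimum at the start of the path. The structures and energies stem from a neural network potential, OrbMol v2.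

How high is the climb? This ring closure has a barrier of 4.4 kcal/mol. One initial conformer lies behind the barrier.

And where does the step finish on the energy scale? The calculation yields a -36.9 kcal/mol reaction energy between the path's two minima. The potential approximates ωB97M-V/def2-TZVPD.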